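`CO/[CH:9]=[CH:5]/[CH:4]=[CH2:2].O=C1C=CC(=O)[CH:7]=[C:8]1F`

One position varies in this series: the group on C9 of the diene, which is methoxy, fluoro, bromo or methyl. The dienophile is the same in all four members, `O=C1C=CC(=O)C(F)=C1`, and so is the pair of bonds that the reaction makes. With the methoxy member as the example, the change is drawn as `CO/[CH:9]=[CH:5]/[CH:4]=[CH2:2].O=C1C=CC(=O)[CH:7]=[C:8]1F>>CO[C@@H:9]1[CH:5]=[CH:4][CH2:2][C@H:7]2C(=O)C=CC(=O)[C@@:8]12F`. The other three dienes are `C=C/C=C/F` for fluoro, `C=C/C=C/Br` for bromo and `C=C/C=C/C` for methyl.

In each diene the chain of four carbons runs C2, C4, C5, C9, with C2-C4 and C5-C9 drawn as double bonds. C2 is a methylene end and bears no group. C9 is the other end and bears the group that varies. The dienophile is a six-membered ring with two carbonyl groups, and its reacting double bond is C7-C8. C7 bears a hydrogen, C8 bears a fluorine, and each of these two atoms is bonded to a carbonyl carbon.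

Two bonds form, C2-C7 and C9-C8, and the reacting atoms make up a ring of six atoms at the transition state. In the same step C7-C8 drops to a single bond, as do C2-C4 and C5-C9, while C4-C5 rises to a double bond. The methoxy product, `CO[C@@H:9]1[CH:5]=[CH:4][CH2:2][C@H:7]2C(=O)C=CC(=O)[C@@:8]12F`, displays the result. The new ring shares C7 and C8 with the ring of the dienophile, and that old ring keeps its two carbonyl groups and one carbon-carbon double bond. C8 ends up with no hydrogen: it is bonded to its fluorine, to C7, to C9 and to a carbonyl carbon.

Where does the variation sit relative to the reacting atoms? It sits directly on C9, one of the four atoms that take up a new bond. The two new bonds therefore differ as drawn. C9-C8 joins the carbon with the varied group to the carbon with the fluorine, and C2-C7 joins the methylene end to the carbon with a hydrogen. By what stands on C9, the members fall into two groups. Fluoro and bromo put a single halogen atom there. Methoxy and methyl put a group with a carbon and its hydrogens there, the methoxy group joined through oxygen and the methyl group through carbon.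

Three questions are open. How high is the barrier in each member? Which other quantity changes from member to member along with it? And how far has each of the two new bonds come at the transition state?

Energies are given in electronic energy at ωB97M-V/def2-TZVP//B3LYP-D3(BJ)/def2-SVP in the gas phase, unless something else is named, and a barrier is counted from the separated molecules. Each member's transition state is the exo one; the endo paths are not compared here. For the four additions the calculation arrives, in rising order of the barrier in electronic energy above the separated molecules at ωB97M-V/def2-TZVP//B3LYP-D3(BJ)/def2-SVP in the gas phase: the methoxy member, 15.7 kcal/mol; the methyl member, 16.8 kcal/mol; the bromo member, 18.7 kcal/mol, and the fluoro member, 18.7 kcal/mol, about the same. These values span a range of 3.0 kcal/mol between the lowest and the highest value of the barrier in electronic energy above the separated molecules at ωB97M-V/def2-TZVP//B3LYP-D3(BJ)/def2-SVP in the gas phase in the series. The same structures span a range of 4.5 kcal/mol between the lowest and the highest value of the barrier in electronic energy above the separated molecules at B3LYP-D3(BJ)/def2-SVP in the gas phase in the series.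

Now the reaction energy, a quantity that belongs to the two ends of the path and to neither new bond alone. For the four additions the calculation places it, in rising order of the reaction energy in electronic energy between the separate, relaxed molecules of the two sides at ωB97M-V/def2-TZVP//B3LYP-D3(BJ)/def2-SVP in the gas phase: the bromo member, -44.8 kcal/mol, and the methyl member, -44.7 kcal/mol, about the same; the fluoro member, -43.6 kcal/mol; the methoxy member, -38.9 kcal/mol.

Next come the distances at the transition state, one new bond at a time. C2-C7 has the varied group on neither of its atoms. The optimised structures have, in rising order of the length of C2-C7 at the transition state: the methoxy member, 2.01 Å, and the methyl member, 2.02 Å, about the same; the bromo member, 2.08 Å; the fluoro member, 2.15 Å. Does the barrier go with the C2-C7 distance?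

Among the four members, in every pair that differs in both, the lower barrier in electronic energy above the separated molecules at ωB97M-V/def2-TZVP//B3LYP-D3(BJ)/def2-SVP in the gas phase goes with the shorter C2-C7 distance at the transition state; in one further pair the barrier differs though that distance does not.

C9-C8 has the varied group on one of its atoms. For this bond the computed structures have, in rising order of the length of C9-C8 at the transition state: the fluoro member, 2.33 Å; the bromo member, 2.42 Å; the methyl member, 2.53 Å, and the methoxy member, 2.54 Å, about the same. Does the barrier go with the C9-C8 distance?

Among the four members, in every pair that differs in both, the lower barrier in electronic energy above the separated molecules at ωB97M-V/def2-TZVP//B3LYP-D3(BJ)/def2-SVP in the gas phase goes with the longer C9-C8 distance at the transition state; in one further pair the barrier differs though that distance does not.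

Bond orders give a second view of the same two bonds. Bond orders are Wiberg bond orders in the IAO basis, at B3LYP-D3(BJ)/def2-SVP. How far has each new bond come in the members with a carbon or oxygen on C9? For the methoxy diene, C2-C7 has made 50% of its change in bond order at the transition state of the methoxy member, and C9-C8 has made 21% of its change in bond order. The methyl diene has its own pair: C2-C7 has made 49% of its change in bond order at the transition state of the methyl member, and C9-C8 has made 24% of its change in bond order. Bond by bond, at the transition state of the methoxy member, C2-C7 is further along than C9-C8, and C2-C7 is further along than C9-C8 at the transition state of the methyl member.

The two halogen members remain. For the bromo diene, C2-C7 has made 45% of its change in bond order at the transition state of the bromo member, and C9-C8 has made 27% of its change in bond order. The fluoro diene has its pair as well: C2-C7 has made 40% of its change in bond order at the transition state of the fluoro member, and C9-C8 has made 29% of its change in bond order. Placed on the path as a whole, the transition state is early in all four members.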